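I start with what the forecaster could see. It had the drawn structures, the list of bonds that change, the level and the medium. It had no number from the calculation.

I read the structures myself. The reactant is `[H]/N=C(/N)[N:9]([OH:4])[CH3:6]`. N9 carries a hydroxyl group, a methyl group and the amidine carbon. O4 bears H4. C6 bears H6. The products are `[H]/N=C(/N)[N+:9]([O-:4])=[CH2:6]` and `[H][H]`. So H4-H6 forms. C6-H6 breaks. O4-H4 breaks. In the drawing C6-N9 rises to a double bond, N9 takes a formal positive charge and O4 a formal negative one. At the transition state the reacting atoms form a ring of five atoms: H4, O4, N9, C6, H6.

Now the forecast. The forecaster reasoned that two strong bonds to hydrogen would have to be largely broken before the new bond between the hydrogens pays anything back. It expected the barrier to be costly on that account. The forecaster thought the amidine unit on N9 would help somewhat with the positive charge, which is probably mistaken, as an amidine bound through its carbon withdraws electrons. The forecaster judged that the step should cost energy overall, and it inferred that the transition state should therefore be late. A late saddle point would mean the pair of hydrogens close to the separation of the free molecule. The hydroxyl bond should then be clearly stretched.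

I turn to the computed saddle point. I want to know it is a proper one. It has a single imaginary frequency of 1270i cm-1. I take the geometry next, bond by bond. The new bond: the optimised structure has H4-H6 measuring 0.95 Å at the transition state, against H4-H6 measuring 0.76 Å at the product end of the path. The blind forecast of 0.98 Å for H4-H6 at the transition state was 0.03 Å too long, which counts as a hit.

Next the hydroxyl bond. It starts with O4-H4 measuring 0.98 Å at the reactant end of the path, and the saddle point shows O4-H4 measuring 1.41 Å at the transition state. For this length, the forecast of 1.25 Å for O4-H4 was 0.16 Å too short.

The methyl bond completes the set, with C6-H6 measuring 1.11 Å at the reactant end of the path and C6-H6 measuring 1.67 Å at the transition state.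

How far has each bond come? I need a convention here: the bond orders are of Wiberg's kind, in the IAO basis and the charges are IAO charges. Then H4-H6 stands at 55% of its change in bond order at the transition state, C6-H6 stands at 63% of its change in bond order, and O4-H4 stands at 59% of its change in bond order. I also note that the three forming and breaking bonds have made 59% of their change in bond order on average. On where the saddle point lies, the blind forecast that the transition state would be late does not hold: this is a central transition state.

How do the changes unfold between the two ends? I find that along the path the bonds change in one stage, with a synchronicity of 0.97 at the transition state.

The height is left. One convention before it: barriers are counted from the minimum at the reactant end of the path; unless something else is named they are given in electronic energy, in the gas phase, at B3LYP-D3(BJ)/def2-SVP. The climb comes out as a barrier of 53.5 kcal/mol in electronic energy above the minimum at the reactant end of the path at B3LYP-D3(BJ)/def2-SVP in the gas phase. Set against that number, the blind forecast of 68.0 kcal/mol for the barrier in electronic energy above the minimum at the reactant end of the path at B3LYP-D3(BJ)/def2-SVP in the gas phase was 14.5 kcal/mol too high. B3LYP-D3(BJ)/def2-SVP puts this step's barrier too low: on the same geometries ωB97M-V/def2-TZVP gives 60.6 kcal/mol.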